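`C[C:8]1=[C:4](N)[CH2:5][N:2]=[N:3]1`

Notes to self on a ring opening. One bond has to break, C5-N2, and no bond has to be made. The rest is a reshuffle of bond orders within the same chain of atoms. The whole labelled step is `C[C:8]1=[C:4](N)[CH2:5][N:2]=[N:3]1>>C[C:8](=[N+:3]=[N-:2])[C:4](N)=[CH2:5]`.

Reading the reactant `C[C:8]1=[C:4](N)[CH2:5][N:2]=[N:3]1`: a five-membered ring made of C8, C4, C5, N2 and N3. C8 carries a methyl group, C4 carries an amino group, and C5 is a methylene unit bonded to N2. N2 and N3 are joined by a double bond, and so are C8 and C4.

Reading the product `C[C:8](=[N+:3]=[N-:2])[C:4](N)=[CH2:5]`: an open chain. Once C5-N2 breaks, C5-C4 rises to a double bond, C4-C8 drops to a single bond and C8-N3 rises to a double bond. C5 ends up as a terminal methylene carbon. N3 stays attached to C8, now drawn with a formal positive charge, and N2 sits at the end of the chain with a formal negative charge.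

The saddle point and the minima on both sides were optimised at B3LYP-D3(BJ)/def2-SVP; each other level named below is a single point on those structures.

Questions to keep open. How high is the barrier for this ring opening? What does the dispersion term do to it? What does the change of level do to it?

Convention before any number: what follows is electronic energy at B3LYP-D3(BJ)/def2-SVP in the gas phase wherever nothing else is named, with each barrier counted from the minimum at the reactant end of the path.

Shifts come ahead of the barriers. On the dispersion term: at B3LYP-D3(BJ)/def2-SVP, in electronic energy, the D3(BJ) dispersion term moves the barrier, counted from the minimum at the reactant end of the path, by 0.6 kcal/mol, which counts as about the same. For the other change of level, going from B3LYP-D3(BJ)/def2-SVP to M06-2X/def2-TZVP//B3LYP-D3(BJ)/def2-SVP, in electronic energy in the gas phase, raises the barrier, counted from the minimum at the reactant end of the path, by 6.8 kcal/mol.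

Now the barriers themselves: keeping the structures of the saddle point and of the minima on both sides as B3LYP-D3(BJ)/def2-SVP gave them, the barrier in electronic energy above the minimum at the reactant end of the path in the gas phase is 31.9 kcal/mol at B3LYP-D3(BJ)/def2-SVP, 32.4 kcal/mol at B3LYP/def2-SVP and 38.7 kcal/mol at M06-2X/def2-TZVP.

Reaction energies, same order of levels. For the geometry's own level the calculation gives a reaction energy of 12.3 kcal/mol in electronic energy between the minima at the two ends of the path at B3LYP-D3(BJ)/def2-SVP in the gas phase. With the dispersion term left out there is a reaction energy of 12.4 kcal/mol in electronic energy between the minima at the two ends of the path at B3LYP/def2-SVP//B3LYP-D3(BJ)/def2-SVP in the gas phase. The remaining single point yields a reaction energy of 14.0 kcal/mol in electronic energy between the minima at the two ends of the path at M06-2X/def2-TZVP//B3LYP-D3(BJ)/def2-SVP in the gas phase.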